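Two structures are drawn at the start. In `[CH2-:6][N+:4]#[C:7]C` a methylene end, C6, is bonded to N4, and N4 is joined by a triple bond to C7, which carries a methyl group. In `[CH2:5]=[CH:3]SCC` the double bond links C3, which bears the ethylthio group through sulfur, to C5, an unsubstituted methylene. Each partner has one substituted end, C7 and C3, and one unsubstituted end, C6 and C5.

These ends can pair in two ways, and each pairing makes two new carbon-carbon bonds and a five-membered ring. On the substituted carbon at substituted carbon path, C7-C3 and C6-C5 form, giving `CCS[C@@H:3]1[CH2:5][CH2:6][N:4]=[C:7]1C`, with the carbon that bears the methyl group bonded directly to the carbon that bears sulfur. On the substituted carbon at unsubstituted carbon path, C7-C5 and C6-C3 form, giving `CCS[C@@H:3]1[CH2:6][N:4]=[C:7](C)[CH2:5]1`, where C5 stands in the ring between C3 and C7. On both paths C3-C5 drops to a single bond and N4-C7 drops to a double bond.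

The forecaster judged that both partners would be rich in electrons. It reasoned that sulfur would push electron density from C3 toward C5, and that C5 would then donate into an empty orbital concentrated on C7. It reasoned that positive character would then build on C3, where sulfur could delocalize it. The forecaster argued that the rival pairing would bring the methyl and ethylthio groups close to each other as the ring closes. It argued that this pairing would put developing negative charge on C3, where sulfur should help much less. The forecaster expected that the substituted carbon at unsubstituted carbon path would have the lower barrier.

Energies are given in electronic energy at ωB97M-V/def2-TZVP//B3LYP-D3(BJ)/def2-SVP in the gas phase, unless something else is named, and a barrier is counted from the separated molecules. The blind forecast that the substituted carbon at unsubstituted carbon path would have the lower barrier does not hold: the barrier in electronic energy above the separated molecules at ωB97M-V/def2-TZVP//B3LYP-D3(BJ)/def2-SVP in the gas phase on the substituted carbon at unsubstituted carbon path, 4.6 kcal/mol, and that on the substituted carbon at substituted carbon path, 4.2 kcal/mol, are about the same.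

The two saddle points can now be taken in turn, beginning with the forming bonds. On the route that joins the two substituted ends, the calculation places them at 2.45 Å for C7-C3 and 2.51 Å for C6-C5 at the transition state of the substituted carbon at substituted carbon path. Beside the lengths stand the bond orders, and the bond orders are of Wiberg's kind, in the IAO basis, at B3LYP-D3(BJ)/def2-SVP. C7-C3 has made 21% of its change in bond order at the transition state of the substituted carbon at substituted carbon path, and C6-C5 has made 24% of its change in bond order. C6-C5 and C7-C3 are about equally far along at the transition state of the substituted carbon at substituted carbon path.

The other route is open to the same two questions. Its saddle point has 2.37 Å for C7-C5 and 2.59 Å for C6-C3 at the transition state of the substituted carbon at unsubstituted carbon path. In terms of bond order, C7-C5 has made 24% of its change in bond order, and C6-C3 has made 20% of its change in bond order. At the transition state of the substituted carbon at unsubstituted carbon path, C7-C5 and C6-C3 are about equally far along. As for the position on the reaction path, the transition state is early in both paths.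

The two barriers can now be set side by side. In the computed comparison, the barrier in electronic energy above the separated molecules at ωB97M-V/def2-TZVP//B3LYP-D3(BJ)/def2-SVP in the gas phase of the substituted carbon at substituted carbon path and that of the substituted carbon at unsubstituted carbon path lie 0.4 kcal/mol apart, which counts as about the same. The substituted carbon at substituted carbon path and the substituted carbon at unsubstituted carbon path lie too close to name a winner. Turning from the barriers to the products, the reaction energy in electronic energy between the separate, relaxed molecules of the two sides at ωB97M-V/def2-TZVP//B3LYP-D3(BJ)/def2-SVP in the gas phase on the substituted carbon at unsubstituted carbon path, -78.0 kcal/mol, and that on the substituted carbon at substituted carbon path, -77.9 kcal/mol, are about the same. The barriers also have a second reading, in which the barrier in electronic energy above the separated molecules at B3LYP-D3(BJ)/def2-SVP in the gas phase on the substituted carbon at unsubstituted carbon path, 2.1 kcal/mol, and that on the substituted carbon at substituted carbon path, 1.7 kcal/mol, are about the same.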